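I have the structures and nothing else: `[O-:7][c:8]1cc(ccc1/N=N/[C@H]1C(=NC(=S)N(C1=O)n1c(=O)c2ccccc2nc1CCl)C)C.C[CH2:4][Br:1]>>[C@@H]1(C(C)=NC(=S)N(C1=O)n1c(nc2c(c1=O)cccc2)CCl)/N=N/c1ccc(c[c:8]1[O:7][CH2:4]C)C.[Br-:1]`. The drawing shows a halide displacement at carbon by an aryloxide. As drawn, O7-C4 forms and C4-Br1 breaks. O7 is bonded to C8 of the aryl ring, and C4 carries Br1 and a methyl group.

The forecaster thought of a single step on seeing them. O7 should attack C4 from behind while bromide leaves. I take that reading and go on to the height of the barrier. An anion and a neutral partner should attract each other as they approach. The forecaster reasoned that this attraction often brings the electronic energy of the saddle point close to that of the separated molecules. The forecaster argued that this oxygen is no hard, localised anion. Its charge should spread into the ring and the ortho azo group. The polar framework around it should polarise and stabilise it further. That should weaken the nucleophile and put the electronic barrier above the separate molecules. The methyl group on C4 should add a small penalty. Joining two species should also carry an entropy cost. The forecaster guessed a barrier from those terms. The forecaster expected C4-Br1 to be stretched at the transition state. It expected O7-C4 to stand above its final length, and it guessed a value for each bond.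

I leave the forecast now and turn to the calculation. Both geometries and energies come from OrbMol v2, which is a neural network potential. Gas-phase free energy (Grimme's treatment of low modes, 1 atm and 298 K) is meant, counted from the separate molecules, unless said otherwise.

I begin with the height. The calculation shows a 21.1 kcal/mol barrier. The blind guess of 16.0 kcal/mol for the barrier proved 5.1 kcal/mol too low. I write that down and move on. For the two sides of the step I note a 4.6 kcal/mol reaction energy, between the separated, relaxed molecules of the two sides. The path started from one initial conformer.

Now the bonds, one at a time. GFN2-xTB supplied the Wiberg bond orders and the charges.

I turn to the new bond. The geometries show O7-C4 at 1.44 Å at the path's product end, then O7-C4 measuring 2.04 Å at the saddle point. The forecast of 2.02 Å for O7-C4 came out 0.02 Å too short. The saddle point carries an O7-C4 bond order of 0.30. Beside it stands a C8-O7 bond order of 1.42.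

Now the bond to bromine. At the saddle point I read a C4-Br1 bond order of 0.54. The two lengths remain: C4-Br1 measuring 1.97 Å in the path's first minimum, then C4-Br1 measuring 2.45 Å in the transition state. The guess of 2.36 Å for C4-Br1 was 0.09 Å too short. The potential was fitted to ωB97M-V with def2-TZVPD. In a polar solvent, which stabilises the halide ion, such an alkylation as a rule runs downhill; the uphill reaction energy holds for the gas phase.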